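The forecaster thought at once of a cycloaddition in a single act. To keep the names straight, partner A is `C/[CH:1]=[CH:7]/[CH:8]=[CH:5]/OC(C)=O`, which bears C1, C5, C7 and C8, and partner B is `C/[CH:3]=[CH:2]/[N+](=O)[O-]`, which bears C2 and C3. As drawn, the four-carbon chain of partner A runs from C5 through C8 and C7 to C1, with the acetoxy group on C5 and a methyl group on C1. In partner B the nitro group stands on C2 and a methyl group on C3. In the product C1-C2 is a new bond and C5-C3 is a new bond, so a six-membered ring closes.

The forecaster reasoned that the nitro group would make partner B an acceptor of electrons and that the acetoxy oxygen would feed electrons into partner A. On that ground it expected a climb of middling height. The forecaster argued that two things should add to it. It thought that an oxygen-bearing chain of this kind would sooner join C1 to C3, so that the orbital match in the pairing drawn here should be the weaker one. It also reasoned that a substituent on every reacting carbon would make the approach costlier.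

For the geometry, the forecaster judged that C3 should be the carbon of partner B keenest to bond. It therefore expected C5-C3 to be the shorter contact, and it expected C1-C2 to stay long. With one contact developed and the other still distant, the forecaster concluded that the saddle point should sit at a central position along the way.

The optimised saddle point is endo, and its reacting atoms form a ring of six. In that ring the calculation has C1-C2 measuring 2.33 Å at the transition state. The forecast of 2.50 Å for C1-C2 was 0.17 Å too long. The other contact is found with C5-C3 measuring 2.15 Å. For this distance, the forecast of 2.12 Å for C5-C3 was 0.03 Å too short, which counts as a hit. At the far end of the computed path stand C1-C2 measuring 1.56 Å at the product end of the path and C5-C3 measuring 1.55 Å.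

A note on definitions comes next: the charges are IAO charges and the bond orders are of Wiberg's kind, in the IAO basis, at B3LYP-D3(BJ)/def2-SVP. The saddle point shows a bond order of 0.28 for C1-C2 at the transition state and a bond order of 0.40 for C5-C3. C1-C2 has covered 29% of the way to its product bond order, and C5-C3 has covered 41% of the way to its product bond order. Over the pair, the two forming bonds have made 35% of their change in bond order on average. On the question of where along the way the saddle point lies, the blind forecast that the transition state would be central does not hold: this is an early transition state. As to how the path is built, the path runs in one stage. The flow of charge between the molecules is also given: partner A has given up 0.16 e of charge at the transition state.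

The energies remain, and their convention is this: what follows is electronic energy at ωB97M-V/def2-TZVP on geometries from B3LYP-D3(BJ)/def2-SVP in the gas phase wherever nothing else is named, with each barrier counted from the separated molecules. The ring closure comes with a reaction energy of -45.1 kcal/mol in electronic energy between the separate, relaxed molecules of the two sides at ωB97M-V/def2-TZVP//B3LYP-D3(BJ)/def2-SVP in the gas phase. On the geometry's own method the climb can be taken apart: the 20.9 kcal/mol of electronic energy to distort partner A, the 12.6 kcal/mol of electronic energy to distort partner B and the electronic interaction energy of -24.2 kcal/mol between them add up to the barrier of 9.3 kcal/mol in electronic energy above the separated molecules at B3LYP-D3(BJ)/def2-SVP in the gas phase. With the energy method of the convention, the same saddle point stands for a 16.4 kcal/mol barrier in electronic energy above the separated molecules at ωB97M-V/def2-TZVP//B3LYP-D3(BJ)/def2-SVP in the gas phase. Against that value, the blind forecast of 19.5 kcal/mol for the barrier in electronic energy above the separated molecules at ωB97M-V/def2-TZVP//B3LYP-D3(BJ)/def2-SVP in the gas phase was 3.1 kcal/mol too high.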